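In the step `C/[CH:9]=[N+:8](/C)[O-:3].C[C:6](C(F)(F)F)=[CH2:4]>>C[C@H:9]1[N:8](C)[O:3][CH2:4][C@@:6]1(C)C(F)(F)F`, C9 bears a methyl group and one hydrogen, and its double bond runs to N8. That nitrogen carries a second methyl group and O3, which has the formal negative charge. In the other partner, C6 carries a methyl group and a trifluoromethyl group, while C4 is a methylene end. As drawn, from left to right, this step is a 1,3-dipolar cycloaddition of a nitrone to an alkene. C9-C6 forms and O3-C4 forms. C9-N8 drops to a single bond, and C6-C4 drops to a single bond. C6 ends up as a quaternary centre beside C9, which keeps its methyl group.

The forecaster reasoned that a bond between two substituted centres would raise the barrier above the low values of simple terminal alkenes. It thought the trifluoromethyl group would lower the alkene's frontier orbitals and partly offset that rise. It expected a clearly downhill reaction because two pi bonds would be exchanged for two single bonds. It expected the bond between substituted centres to temper that descent.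

The level is ωB97M-V/def2-TZVP//B3LYP-D3(BJ)/def2-SVP in the gas phase, the energies are given in electronic energy and a barrier is counted from the separated molecules, unless something else is named. Counted in this way, the step has a barrier of 17.4 kcal/mol at ωB97M-V/def2-TZVP//B3LYP-D3(BJ)/def2-SVP in the gas phase, in electronic energy, above the separated molecules. The blind forecast of 16.5 kcal/mol for the barrier in electronic energy above the separated molecules at ωB97M-V/def2-TZVP//B3LYP-D3(BJ)/def2-SVP in the gas phase came out 0.9 kcal/mol too low, which counts as a hit.

The same saddle point carries other numbers when the kind of energy changes. The first refinement brings a barrier of 19.2 kcal/mol at ωB97M-V/def2-TZVP//B3LYP-D3(BJ)/def2-SVP in the gas phase, in electronic energy with zero-point energy, above the separated molecules. Thermal terms then give a barrier of 18.3 kcal/mol at ωB97M-V/def2-TZVP//B3LYP-D3(BJ)/def2-SVP in the gas phase, in enthalpy, above the separated molecules. The step onward to entropy yields a barrier of 33.3 kcal/mol at ωB97M-V/def2-TZVP//B3LYP-D3(BJ)/def2-SVP in the gas phase, in free energy (harmonic, 1 atm), above the separated molecules.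

The treatment of low modes after Grimme places the entropy of each vibration between that of a harmonic oscillator and that of a free rotor, closer to the rotor the softer the vibration, while zero-point energy and enthalpy stay harmonic. This treatment arrives at a barrier of 33.3 kcal/mol at ωB97M-V/def2-TZVP//B3LYP-D3(BJ)/def2-SVP in the gas phase, in free energy (low modes after Grimme, 1 atm), above the separated molecules. A change of standard state comes next, and the harmonic route ends at a barrier of 31.4 kcal/mol at ωB97M-V/def2-TZVP//B3LYP-D3(BJ)/def2-SVP in the gas phase, in free energy (harmonic, 1 M), above the separated molecules. The route through the softened modes ends at a barrier of 31.4 kcal/mol at ωB97M-V/def2-TZVP//B3LYP-D3(BJ)/def2-SVP in the gas phase, in free energy (low modes after Grimme, 1 M), above the separated molecules.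

The barrier also depends on the method applied to the fixed geometries. One set of structures, the saddle point and the minima on both sides as optimised at B3LYP-D3(BJ)/def2-SVP, gives a barrier in electronic energy above the separated molecules in the gas phase of 11.0 kcal/mol at B3LYP-D3(BJ)/def2-SVP, 18.3 kcal/mol at B3LYP-D3(BJ)/def2-TZVP, 11.3 kcal/mol at M06-2X/6-31G(d), 13.2 kcal/mol at ωB97X-D/def2-SVP and 17.4 kcal/mol at ωB97M-V/def2-TZVP. Taken one at a time, set against B3LYP-D3(BJ)/def2-SVP, B3LYP-D3(BJ)/def2-TZVP//B3LYP-D3(BJ)/def2-SVP raises the barrier, counted from the separated molecules, by 7.3 kcal/mol; both barriers are in electronic energy in the gas phase. Next in the comparison, set against B3LYP-D3(BJ)/def2-SVP, M06-2X/6-31G(d)//B3LYP-D3(BJ)/def2-SVP moves the barrier, counted from the separated molecules, by 0.3 kcal/mol: the two values count as about the same; both barriers are in electronic energy in the gas phase. The remaining comparison is that set against B3LYP-D3(BJ)/def2-SVP, ωB97X-D/def2-SVP//B3LYP-D3(BJ)/def2-SVP raises the barrier, counted from the separated molecules, by 2.2 kcal/mol; both barriers are in electronic energy in the gas phase.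

What remains is where the step leads. The path shows a -16.8 kcal/mol reaction energy at B3LYP-D3(BJ)/def2-SVP in the gas phase, in electronic energy, between the minima at the two ends of the path. The step has a -22.4 kcal/mol reaction energy at ωB97M-V/def2-TZVP//B3LYP-D3(BJ)/def2-SVP in the gas phase, in electronic energy, between the minima at the two ends of the path. The molecules show a -29.2 kcal/mol reaction energy at ωB97M-V/def2-TZVP//B3LYP-D3(BJ)/def2-SVP in the gas phase, in electronic energy, between the separate, relaxed molecules of the two sides. The blind forecast of -24.0 kcal/mol for the reaction energy in electronic energy between the separate, relaxed molecules of the two sides at ωB97M-V/def2-TZVP//B3LYP-D3(BJ)/def2-SVP in the gas phase came out 5.2 kcal/mol too high.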